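I start where the forecaster started. On seeing `CN[C:2](=[O:9])[CH2:1]C` and `CN[C-:2]=[O+:9][CH2:1]C`, the forecaster thought of an ethyl group that walks from carbon to oxygen.

Let me read the drawing myself. C1 is the methylene carbon of the ethyl group. C2 is the carbonyl carbon, and it also carries the methylamino group. O9 is the carbonyl oxygen. C1-C2 breaks. C1-O9 forms. C1, C2 and O9 are the only reacting atoms, so the transition state is a ring of three atoms. In the product, C2 is drawn with a negative formal charge and O9 with a positive one. Nothing else in the skeleton moves.

Now the reasoning toward the guesses. The forecaster reasoned that the product would lie well above the amide in energy. It thought that the strong carbonyl linkage would be given up for a carbon with a lone pair. The forecaster argued that donation from nitrogen and oxygen should soften this cost but would still leave a heavy one. From there the position was expected to be late, since the forecaster held that such a climb should end near the product.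

On the migrating group, the forecaster reasoned that a primary alkyl carbon would have no lone pair and no pi system to bridge with. It thought that the three-centre arrangement would be reached only after the old bond had stretched a good deal. The new bond to oxygen was expected to be already short at that point.

On the height, the forecaster pictured the barrier as the cost of the product plus a small extra hump for the migration. The amino group on the carbene carbon was expected to trim it somewhat.

That is the forecast. I move on to the calculation, geometry before energy.

How does the path run? The path runs in one stage. At the saddle point the calculation gives 1.83 Å for C1-O9 and 1.91 Å for C1-C2 at the transition state. For reference I want the ends of the path. The calculation puts C1-C2 at 1.53 Å at the reactant end of the path. It puts C1-O9 at 1.43 Å at the product end of the path. The saddle point has a single imaginary frequency of 878i cm-1. How is that motion shared out? C1-O9 makes up 70% of the stretching of the two forming and breaking bonds in the imaginary mode.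

Next, how far have the bonds changed? A convention is needed here: by bond order is meant the Wiberg bond order in the IAO basis, by charge the IAO charge, at B3LYP-D3(BJ)/def2-SVP. The calculation finds a bond order of 0.43 for C1-O9 at the transition state and a bond order of 0.49 for C1-C2. The carbonyl linkage is part of the ring too, and the calculation gives it a bond order of 1.40 for C2-O9. As an average, the two forming and breaking bonds have made 46% of their change in bond order on average.

What about the charges? I follow C2, the atom that ends up with the drawn negative charge. The calculation gives a charge of 0.42 e on C2 at the reactant end of the path. At the top it gives a charge of 0.07 e on C2 at the transition state. For the migrating carbon it gives a charge of -0.06 e on C1, and for the oxygen a charge of -0.44 e on O9.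

Now I need energies, and another convention: the level is ωB97M-V/def2-TZVP//B3LYP-D3(BJ)/def2-SVP in the gas phase and the energies are given in electronic energy, unless something else is named; a barrier is counted from the minimum at the reactant end of the path. The climb comes out as a 102.4 kcal/mol barrier in electronic energy above the minimum at the reactant end of the path at ωB97M-V/def2-TZVP//B3LYP-D3(BJ)/def2-SVP in the gas phase. Across the whole step the calculation gives a reaction energy of 49.4 kcal/mol in electronic energy between the minima at the two ends of the path at ωB97M-V/def2-TZVP//B3LYP-D3(BJ)/def2-SVP in the gas phase.

I go through the guesses one at a time. On the new bond: the blind forecast of 1.85 Å for C1-O9 at the transition state came out 0.02 Å too long, which counts as a hit. On the old bond: the forecast of 2.10 Å for C1-C2 came out 0.19 Å too long. On where the saddle point sits along the path: the blind forecast that the transition state would be late does not hold: the transition state is central. On the height: the blind forecast of 75.0 kcal/mol for the barrier in electronic energy above the minimum at the reactant end of the path at ωB97M-V/def2-TZVP//B3LYP-D3(BJ)/def2-SVP in the gas phase came out 27.4 kcal/mol too low.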